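`Br[C:9]([CH:6]=[CH2:2])=[CH2:8].O=C1C[C:3](=[CH2:4])C(=O)O1`

The ring in which the bonds change has six atoms, C2, C6, C9, C8, C3 and C4, and they come from the two reactants of `Br[C:9]([CH:6]=[CH2:2])=[CH2:8].O=C1C[C:3](=[CH2:4])C(=O)O1>>O=C1C[C@:3]2(C(=O)O1)[CH2:8][C:9](Br)=[CH:6][CH2:2][CH2:4]2`. The diene is butadiene with a bromine atom on the inner carbon C9; C6, the other inner carbon, bears one hydrogen, and C2 and C8 are its methylene ends. The dienophile is itaconic anhydride, a five-membered ring of four carbons and one oxygen with two carbonyl groups. Its double bond lies outside that ring: C4 is a methylene end, and C3 is the ring carbon that carries it, with a carbonyl carbon on one side and a ring methylene group on the other. Two bonds form, C2-C4 between two methylene ends and C8-C3 from a methylene end to the ring carbon. In the same step C2-C6, C9-C8 and C4-C3 each drop to a single bond, and C6-C9 rises to a double bond. The transition state is endo. The product has a new six-membered ring of carbon atoms: C3 now bears four carbons and belongs to the anhydride ring as well, C2, C4 and C8 are ring methylene groups, and the one double bond of the new ring carries bromine at C9. Of this reaction's class 32 reactions are computed by us and summarised on a card (the numbers of one class's reactions, counted together); each is, as drawn, a Diels-Alder reaction; these reactions all pair itaconic anhydride with a 1-substituted or 2-substituted open-chain diene, or a monosubstituted or 1,1-disubstituted alkene with a 2-substituted one; the card takes, of each reaction, the path that puts the dienophile's carbonyl group on its double bond endo (under the diene, towards its two inner carbons) and places the carbon that bears it 1,3 to the diene's substituted carbon on the new ring. Measured from the separated molecules, every barrier here is an electronic energy at ωB97M-V/def2-TZVP//B3LYP-D3(BJ)/def2-SVP in the gas phase. Half of the card's barriers lie under 17.0 kcal/mol, half over it; the middle eight tenths reach from 14.7 kcal/mol to 19.2 kcal/mol. Estimating each member by the median of all the others gives a mean absolute error of 1.8 kcal/mol, and 59% of the members come out within two kcal/mol. For this reaction the estimate, the median of the other members, is 16.7 kcal/mol. For this reaction the calculation gives a barrier of 18.0 kcal/mol. Of the card's barriers eight in ten fill a range, and this one lies inside it. Estimate and calculation lie 1.3 kcal/mol apart, the estimate too low; on the mean the card errs by 1.8 kcal/mol, so this miss is the smaller. Of the two forming bonds the card counts, in each reaction, the shorter and the longer; at the saddle point, the shorter forming bond (C2-C4 here): between 2.03 Å and 2.13 Å in eight of ten of the card's reactions, 2.09 Å by the card's estimate, 2.09 Å in the calculation; the longer forming bond (C8-C3 here): between 2.41 Å and 2.57 Å in eight of ten of the card's reactions, 2.48 Å by the card's estimate, 2.49 Å in the calculation.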